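For the step `[CH2:4]=[NH+:8][CH2-:6].CO[C:5](C)=[CH2:1]>>CO[C@:5]1(C)[CH2:6][NH:8][CH2:4][CH2:1]1`, how high is the barrier, how long are the two forming bonds at the transition state, and where on the path does that transition state stand?

The forecaster thought that a dipole with no substituents on its two end carbons should be extremely reactive. The step drawn here, read from left to right, is a 1,3-dipolar cycloaddition of an azomethine ylide to an alkene. Partner A is `[CH2:4]=[NH+:8][CH2-:6]`, which bears C4, C6 and N8, and partner B is `[CH2:1]=[C:5](C)OC`, which bears C1 and C5. Read off the drawing, C4 and C6 are the two ends of partner A with N8 between them, while C1 is the terminal methylene of partner B and C5 bears a methyl group and a methoxy group. Two bonds form, C4-C1 and C6-C5, and they close a ring of five atoms: C1, C4, N8, C6 and C5. C4-N8 and C1-C5 each drop to a single bond. The formal charges of partner A are gone in the product, where N8 is a neutral nitrogen bearing one hydrogen.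

The forecaster reasoned that partner B would be electron-rich as well, so the pairing would be only weakly polarized. It argued that the high-lying filled orbital of the dipole should still interact well with the alkene. The forecaster expected a low barrier, raised somewhat by counting it from a bound complex. The forecaster reasoned that C1 was an open terminal methylene, so C4-C1 should approach closely. It argued that the methyl and methoxy groups on C5 would hold C6-C5 at a greater distance. The forecaster concluded that a low barrier and an exothermic ring closure should place the transition state early on the path.

The height of the climb is the first thing to settle. The setting, unless another is named: electronic energy, ωB97M-V/def2-TZVP//B3LYP-D3(BJ)/def2-SVP, the gas phase, with a barrier measured from the complex of the two partners. Reaching the saddle point means deforming both partners, and the electronic distortion energy of partner A at B3LYP-D3(BJ)/def2-SVP in the gas phase, 7.0 kcal/mol, is smaller than that of partner B, 11.2 kcal/mol. Against this cost stands an electronic interaction energy of -12.6 kcal/mol between the two distorted partners at the transition state at B3LYP-D3(BJ)/def2-SVP in the gas phase. With the saddle point and the minima on both sides kept as optimised at B3LYP-D3(BJ)/def2-SVP, the barrier in electronic energy above the complex of the two partners in the gas phase comes to 10.5 kcal/mol at B3LYP-D3(BJ)/def2-SVP, 7.8 kcal/mol at M06-2X/6-31G(d), 9.5 kcal/mol at M06-2X/def2-TZVP, 8.5 kcal/mol at PBE0-D3(BJ)/def2-TZVP and 10.2 kcal/mol at ωB97M-V/def2-TZVP. The blind forecast of 13.0 kcal/mol for the barrier in electronic energy above the complex of the two partners at ωB97M-V/def2-TZVP//B3LYP-D3(BJ)/def2-SVP in the gas phase turned out 2.8 kcal/mol too high.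

The medium comes next. Going from the gas phase to a conductor-like polarizable continuum model of acetonitrile at B3LYP-D3(BJ)/def2-SVP, in electronic energy, raises the barrier, counted from the separated molecules, by 1.7 kcal/mol. Going from the gas phase to the SMD (solvation model based on density) continuum model of acetonitrile at B3LYP-D3(BJ)/def2-SVP, in electronic energy, raises the barrier, counted from the separated molecules, by 1.5 kcal/mol. Going from the gas phase to the SMD (solvation model based on density) continuum model of toluene at B3LYP-D3(BJ)/def2-SVP, in electronic energy, moves the barrier, counted from the separated molecules, by 0.7 kcal/mol: the two values count as about the same. Over the whole step, the calculation has a -65.0 kcal/mol reaction energy at ωB97M-V/def2-TZVP//B3LYP-D3(BJ)/def2-SVP in the gas phase, in electronic energy, between the minima at the two ends of the path. The path runs in one stage.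

The two new bonds at the saddle point are the second matter. The optimised structure has C4-C1 measuring 2.43 Å at the transition state. The forecast of 2.18 Å for C4-C1 turned out 0.25 Å too short. For the other new bond it has C6-C5 measuring 2.51 Å. The forecast of 2.48 Å for C6-C5 turned out 0.03 Å too short, which counts as a hit. The finished ring has C4-C1 measuring 1.56 Å at the product end of the path and C6-C5 measuring 1.55 Å.

The position of the transition state on the path remains. By bond order is meant the Wiberg bond order in the IAO basis, by charge the IAO charge, at B3LYP-D3(BJ)/def2-SVP. The saddle point carries C4-C1 with a bond order of 0.27 at the transition state and C6-C5 with a bond order of 0.24. In the bonds of the two partners, the computed structure shows C4-N8 with a bond order of 1.36, C1-C5 with a bond order of 1.59 and N8-C6 with a bond order of 1.30. At one end of partner A the calculation has -0.37 e on C4 at the reactant end of the path, set beside -0.27 e on C4 at the transition state. At its other end stand -0.40 e on C6 at the reactant end of the path and -0.33 e on C6 at the transition state. Measured against the whole path, C4-C1 has made 28% of its change in bond order, and C6-C5 has made 25% of its change in bond order. C4-C1 and C6-C5 are about equally far along at the transition state. On average the two forming bonds stand at 26% of their change in bond order at the transition state. The blind forecast that the transition state would be early holds: the transition state is early.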